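`C/[N+:8]([CH2-:2])=[CH:5]\C#N.C[CH:7]=[CH2:6]>>C[N:8]1[CH2:2][CH2:6][C@H:7](C)[C@H:5]1C#N`

`C/[N+:8]([CH2-:2])=[CH:5]\C#N.CO[CH:7]=[CH2:6]>>CO[C@H:7]1[C@H:5](C#N)[N:8](C)[CH2:2][CH2:6]1`

The two reactions drawn here belong to one class: read from left to right, each is a 1,3-dipolar cycloaddition of an azomethine ylide to an alkene.

The azomethine ylide is the same molecule in the methyl member and the methoxy member. Its N8 carries a methyl group and a formal positive charge. N8 is doubly bonded to C5, which bears a cyano group and one hydrogen, and singly bonded to C2, a methylene end with a formal negative charge. The partner in each case is an alkene whose terminal methylene carbon is C6 and whose other alkene carbon is C7. In both reactions two bonds form: C5-C7 and C2-C6. The drawing shows no bond breaking, and C7-C6 and N8-C5 each drop to a single bond. The one group that is changed sits on C7: a methyl group in the methyl member, whose alkene is propene, and a methoxy group, attached through its oxygen, in the methoxy member, whose alkene is methyl vinyl ether. C7 is an atom that gains a bond, so the changed group stands directly on a reacting atom. Each product is a saturated five-membered ring with one nitrogen atom. Its ring atoms are N8, C2, C6, C7 and C5; N8 keeps its methyl group and is neutral, C5 keeps the cyano group, and C7 keeps the changed group.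

One set of geometries, from B3LYP-D3(BJ)/def2-SVP, serves both levels; the kind of energy and the medium stay the same throughout: electronic energy, in the gas phase; a gap is called only where it is larger than 1.0 kcal/mol; the zero of both barriers is the separated molecules.

The methyl member's barrier stands at 2.6 kcal/mol and the methoxy member's at 4.3 kcal/mol at M06-2X/def2-TZVP: the two lie 1.7 kcal/mol apart, and the methyl member has the lower barrier.

At ωB97M-V/def2-TZVP the barrier is 2.5 kcal/mol for the methyl member and 4.0 kcal/mol for the methoxy member: the methyl member has the lower one, by 1.5 kcal/mol.

Set against M06-2X/def2-TZVP, ωB97M-V/def2-TZVP moves the methyl member's barrier by -0.1 kcal/mol and the methoxy member's by -0.3 kcal/mol; the gap, the methoxy member's barrier less the methyl member's, goes from +1.7 kcal/mol to +1.5 kcal/mol: a move of 0.2 kcal/mol.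

Taking the counted pairs of the class together, 93 pairs of 110 reactions, by size, the median move is 0.2 kcal/mol for a barrier and 0.2 kcal/mol for a gap, and eight gaps of ten move by 0.4 kcal/mol or less; 60 of the pairs have a gap that is called at M06-2X/def2-TZVP: at ωB97M-V/def2-TZVP the order is kept in 56 of these, turned round in none and too close to call in 4; this pair is among those counted.

For a further pair of this class, take the gap at M06-2X/def2-TZVP as the estimate of the gap at ωB97M-V/def2-TZVP, usually to within 0.4 kcal/mol; a single barrier moves no further here than a gap: 0.2 kcal/mol in the median against 0.2 kcal/mol; how true either level is lies outside these numbers.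

Worked on this pair: a move of 0.2 kcal/mol, within the 0.4 kcal/mol that eight of ten keep; the methyl member has the lower barrier at M06-2X/def2-TZVP and at ωB97M-V/def2-TZVP alike: the order holds.

How often such an estimate holds was counted on some computed cases of the class; for further cases it may hold less often.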